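`C[N+:4](C)([C@@H:6](c1ccccc1)[CH:1]=[CH2:2])[O-:5]>>C[N:4](C)[O:5][CH2:2]/[CH:1]=[CH:6]/c1ccccc1`

`COC(OC)[C@H:6]([CH:1]=[CH2:2])[N+:4](C)(C)[O-:5]>>COC(OC)/[CH:6]=[CH:1]/[CH2:2][O:5][N:4](C)C`

As drawn, from left to right, either reaction is a [2,3]-Meisenheimer rearrangement of an allylic amine oxide.

A single group separates the two structures: C6 carries a phenyl ring in the phenyl member and, in the dimethoxymethyl member, a dimethoxymethyl group, which is a carbon bearing two methoxy groups and one hydrogen. The rest of the two reactants is the same. Each is a tertiary amine oxide in which N4 bears a formal positive charge and is bonded to two methyl groups, to the negatively charged O5 and to C6. C6 carries one hydrogen and is a stereocentre; it is also bonded to C1 of a vinyl unit, and the other vinyl carbon, C2, is a methylene end. O5, N4, C6, C1 and C2 form an open chain with O5 and C2 at its two ends. In both reactions, C2-O5 forms and C6-N4 breaks. C1-C6 rises to a double bond and C2-C1 drops to a single bond. The changed group stands directly on C6, an atom of the breaking bond. Each product is a neutral, open-chain hydroxylamine ether: N4 keeps its two methyl groups and its bond to O5, O5 is bonded to C2, and the C1-C6 double bond, drawn trans, carries the phenyl ring or the dimethoxymethyl group on C6.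

One set of geometries, from B3LYP-D3(BJ)/def2-SVP, serves both kinds of energy, and the harmonic frequencies come from there too; all barriers here come from one level, B3LYP-D3(BJ)/def2-SVP, in the gas phase; either member's barrier starts from the reactant at its lowest located minimum; a gap is called only where it is larger than 1.0 kcal/mol; the free energies are for 298.15 K, each molecule taken as an ideal gas at 1 atm.

The phenyl member's barrier stands at 6.0 kcal/mol and the dimethoxymethyl member's at 8.9 kcal/mol in electronic energy: the two lie 2.9 kcal/mol apart, and the phenyl member has the lower barrier.

The barriers in free energy are 5.7 kcal/mol for the phenyl member and 8.6 kcal/mol for the dimethoxymethyl member: the phenyl member has the lower barrier, by 2.9 kcal/mol.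

Between electronic energy and free energy the two barriers move by -0.3 kcal/mol (the phenyl member) and -0.3 kcal/mol (the dimethoxymethyl member); the gap, the dimethoxymethyl member's barrier less the phenyl member's, stays at +2.9 kcal/mol: unchanged to the tenth.

With 68 pairs of 48 reactions of this class counted, a single barrier moves by a median of 1.1 kcal/mol, the gap of a pair by a median of 0.6 kcal/mol, signs left aside; eight of ten gaps stay within 1.1 kcal/mol; among the 37 pairs with a called gap in electronic energy the order is the same in free energy for 30, the other way round for none and too close to call for 7; this pair is among those counted.

With a further pair of the class in view, the gap in free energy is estimated as the gap in electronic energy, plus or minus 1.1 kcal/mol in eight cases of ten; a single barrier moves further, though by less than twice as much: 1.1 kcal/mol in the median against 0.6 kcal/mol; the 1.1 kcal/mol comes from the spread of the gaps' moves and says nothing of the error of the harmonic treatment.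

The gap of this pair moves by 0.0 kcal/mol, which lies within the 1.1 kcal/mol that covers eight cases of ten; the order of the two holds, with the phenyl member the lower in electronic energy as in free energy.

How often such an estimate holds was counted on some computed cases of the class; for further cases it may hold less often.

Outside that comparison, on the same geometries, the more reliable ωB97M-V/def2-TZVP gives electronic barriers of 15.5 kcal/mol for the phenyl member and 19.9 kcal/mol for the dimethoxymethyl member.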